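`OC[C:6](/[CH:7]=[CH:3]\[CH:2]=[CH2:9])=[CH2:1]>>OC[C:6]1=[CH:7][CH:3]=[CH:2][CH2:9][CH2:1]1`

`Clc1cccc([C:6](/[CH:7]=[CH:3]\[CH:2]=[CH2:9])=[CH2:1])c1>>Clc1cccc([C:6]2=[CH:7][CH:3]=[CH:2][CH2:9][CH2:1]2)c1`

Taken from left to right as drawn, the one reaction is a 6 pi electrocyclic ring closure and so is the other.

One swap separates the two: the group on C6 is hydroxymethyl in the hydroxymethyl member and 3-chlorophenyl in the 3-chlorophenyl member. The bond changes are the same in both, so I note them once. Left-hand side, each member: an open chain of six carbons, running C1, C6, C7, C3, C2, C9, with three double bonds in it. Right-hand side, each member: a six-membered ring with two double bonds in it. New on the right is C9-C1, which joins the two chain ends, so a ring closes. No bond is gone outright. C6-C1 drops to a single bond, C3-C7 drops to a single bond and C9-C2 drops to a single bond. C7-C6 rises to a double bond and C2-C3 rises to a double bond. On the left the varied group sits directly on C6, an atom whose bonds change, and on the right it is still on C6, now a ring atom. The oxygen of the hydroxymethyl group has one carbon between it and C6. The chlorine of the 3-chlorophenyl group stands meta to the aryl carbon bonded to C6.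

Gas phase and electronic energy are common to the four reaction energies; a reaction energy is, for both members, the difference between the reactant and the product, each at its lowest located minimum, left-hand side subtracted from right-hand side; the same structures, those optimised at B3LYP-D3(BJ)/def2-SVP, are used at both levels; two reaction energies within 1.0 kcal/mol of each other are too close to call; otherwise the more negative one is named as the lower.

At B3LYP/def2-SVP the hydroxymethyl member shows a reaction energy of -19.3 kcal/mol, the 3-chlorophenyl member one of -21.8 kcal/mol: the 3-chlorophenyl member is lower in reaction energy by 2.5 kcal/mol.

At B3LYP-D3(BJ)/def2-SVP, -20.1 kcal/mol is computed as the reaction energy of the hydroxymethyl member, -21.6 kcal/mol as that of the 3-chlorophenyl member; the difference comes to 1.5 kcal/mol, and the lower value belongs to the 3-chlorophenyl member.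

The 3-chlorophenyl member's reaction energy less the hydroxymethyl member's equals the energy of an exchange on paper, in which the 3-chlorophenyl member's reaction runs forwards and the hydroxymethyl member's backwards.

The step from B3LYP/def2-SVP to B3LYP-D3(BJ)/def2-SVP changes the reaction energy of the hydroxymethyl member by -0.8 kcal/mol and that of the 3-chlorophenyl member by +0.2 kcal/mol; with its sign, the difference is -2.5 kcal/mol before and -1.5 kcal/mol after the change, 1.0 kcal/mol apart.

For 108 pairs from 88 reactions of the class, one reaction energy shifts by 1.0 kcal/mol and a pair's difference by 0.4 kcal/mol (median sizes); in eight pairs out of ten the difference changes by 1.0 kcal/mol at most; of 78 pairs with a lower member at B3LYP/def2-SVP, that member is still the lower at B3LYP-D3(BJ)/def2-SVP in 75, the other one in none, and the call is too close in 3; this pair was itself counted.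

If a further pair from the class is to be judged, take the difference as it stands at B3LYP/def2-SVP and use that value at B3LYP-D3(BJ)/def2-SVP: eight pairs out of ten stay within 1.0 kcal/mol; the lower member stays the lower in 75 of 78 pairs that can be ranked; single reaction energies are shifted at least twice as much, 1.0 kcal/mol against 0.4 kcal/mol in the median; the counts compare one setting with the other and give no verdict on either level.

For this pair the rule is off by 1.0 kcal/mol, a miss within the 1.0 kcal/mol that covers eight pairs in ten; and the 3-chlorophenyl member keeps the lower reaction energy from B3LYP/def2-SVP to B3LYP-D3(BJ)/def2-SVP.

How often such an estimate holds was counted on some computed cases of the class; for further cases it may hold less often.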